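Take a look at this step with me: `c1(cc2c(nc(N)n2S(C(C)C)(=O)=O)cc1)/C(c1ccc(OC(F)(F)F)cc1)=C/[C:5]#[CH:1].c1(ccc([N:9]=[N+:7]=[N-:2])cc1)OC>>c1cc(/C(c2ccc(cc2)OC(F)(F)F)=C/[c:5]2[cH:1][n:9](-c3ccc(OC)cc3)[n:7][n:2]2)cc2c1nc(n2S(=O)(C(C)C)=O)N`. The forecaster judged the alkyne not strongly activated. Read left to right, the step is a cycloaddition of an azide to a terminal alkyne that gives the 1,4-triazole. The forecaster was shown the drawings, the bonds that change, the method and what was asked, but no number.

Can you read the atoms off the drawing? C1 is the terminal carbon of the alkyne, and C5 is the internal carbon that carries the alkenyl group. In the azide, N9 bears the anisyl ring, N7 is the central nitrogen and N2 is the terminal one. Two bonds form, C1-N9 and C5-N2, and they close a five-membered ring.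

What would that mean for the barrier? The alkenyl group with its two aryl rings was thought to stabilise the transition state only modestly. What would the methoxy group do? The forecaster reasoned that it should raise the highest filled orbital of the azide and help a little against a mildly electron-poor substrate. The forecaster concluded that bending the azide and the alkyne should be the main cost, so the barrier should stay close to that of simple azide and alkyne pairs. Dispersion between the anisyl ring and the large aromatic framework might also lower the transition state somewhat if the partners could stack.

And what would the two forming bonds look like at the saddle point? The forecaster expected C1-N9 to be the shorter of the two. It reasoned that C1 would be open to attack, and that attack there would place developing negative charge on C5, where the alkenyl group could delocalise it. The forecaster judged that substitution at C5 should leave C5-N2 the longer bond.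

Now you can turn to the numbers. The energies and structures were taken from OrbMol v2 (a neural network potential). The potential stands in for ωB97M-V with def2-TZVPD. Energies and geometries both include a correction from a small network taught on related steps at the potential's target DFT level. The measure is gas-phase electronic energy, from the separate molecules. Take the whole step: you get a -70.6 kcal/mol reaction energy between the separate, relaxed molecules of both sides. How high is the climb? The calculation returns a barrier of 20.4 kcal/mol. The blind guess of 17.0 kcal/mol for the barrier proved 3.4 kcal/mol too low. The path was traced from one starting conformer.

GFN2-xTB supplied both the charges and the Wiberg bond orders. How far have the bonds changed at the transition state? Of the two forming bonds you have C1-N9 with a bond order of 0.27 at the saddle and C5-N2 with a bond order of 0.25. Within the alkyne and the azide you find C1-C5 with a bond order of 2.50, N9-N7 with a bond order of 1.42 and N7-N2 with a bond order of 2.10.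

And the distances? The triazole ring has C1-N9 measuring 1.35 Å at the end of the path and C5-N2 at 1.37 Å at the product end. Now compare the saddle point. The optimised structure has C1-N9 at 2.09 Å in the transition structure. The forecast of 2.08 Å for C1-N9 turned out 0.01 Å too short. Next comes C5-N2 at 2.19 Å at the saddle point. The forecast of 2.22 Å for C5-N2 proved 0.03 Å too long.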